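Here is today's problem: `O[CH:9]=[O:4].C=[C:3]=[C:7](C)C>>C=[C:3]1[O:4][CH:9](O)[C:7]1(C)C`. How high is the barrier, and how long are the two new bonds, C7-C9 and C3-O4, at the transition state? Give your answer in the following convention. The RGD1 data set gives the saddle point and the energies: electronic energies at B3LYP-D3/TZVP in the gas phase, each side as the set optimised it, each molecule on its own. Ours, on the set's geometries, are the bond orders (Wiberg, IAO basis) and the IAO charges, at B3LYP-D3(BJ)/def2-SVP. The set assigned the saddle point to this reaction with a trained classifier, and it reports no path followed from it at a DFT level.

Now read the structures with me. One reactant is `[O:4]=[CH:9]O`, in which C9 is double-bonded to O4. The other reactant is `C=[C:3]=[C:7](C)C`, in which the central carbon C3 is double-bonded to C7, the carbon that bears two methyl groups. The product `C=[C:3]1[O:4][CH:9](O)[C:7]1(C)C` is a single molecule with a ring made of C3, O4, C9 and C7. Which bonds change? C7-C9 forms and C3-O4 forms. C7-C3 drops to a single bond, and C9-O4 drops to a single bond as well. What shape does the transition state have? The reacting atoms form a ring of four atoms. How long are the new bonds there? The optimised saddle point has lengths of 2.00 Å for C7-C9 and 1.99 Å for C3-O4 at the transition state. How much bonding do those lengths carry? On that question, the bond order of C7-C9 at the transition state, 0.40, is larger than that of C3-O4, 0.33. How far have the forming bonds come? In shares of change, on average the two forming bonds stand at 37% of their change in bond order at the transition state, and this is an early transition state. What does the climb cost you? The calculation finds a 49.8 kcal/mol barrier above the separate reactants. And the balance between the two sides? You get a reaction energy that comes to -7.0 kcal/mol. For the way back there is a reverse barrier of 56.9 kcal/mol above the product.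

The answer: a barrier of 49.8 kcal/mol above the separate reactants at B3LYP-D3/TZVP; C7-C9 at 2.00 Å and C3-O4 at 1.99 Å at the transition state.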